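Look at what sits around the reacting atoms. In the reactant, `COc1ccc([SiH2:3][C:9](C)=[O:2])cc1`, the silicon Si3 bears two hydrogens and a benzene ring, and that ring carries a methoxy group para to silicon. The fourth bond on Si3 goes to C9, the carbonyl carbon, whose other partners are a methyl group and the oxygen O2. The product is `COc1ccc([SiH2:3][O:2][C:9]C)cc1`. As drawn, from left to right, this step is a 1,2-shift of silicon from carbon to oxygen in an acylsilane. On the product side Si3 has four bonds again, with O2 as the partner that C9 was. In the reactant O2 is bonded to C9 alone; in the product it is a two-coordinate oxygen that links Si3 and C9 by single bonds. C9 has two bonds as drawn in the product, one to its methyl group and one to O2, and it has no hydrogen: it is a neutral carbene carbon. The new bond is Si3-O2. The bond that is gone is Si3-C9. C9-O2 drops to a single bond. Neither molecule carries a formal charge, and both are built from the same atoms, which makes the product an isomer of the reactant. Reaction energies are differences between the reactant and the product, each at its lowest located minimum; all energies are electronic energies in the gas phase; both levels are run on one set of geometries, from B3LYP-D3(BJ)/def2-SVP. From B3LYP-D3(BJ)/def2-SVP to ωB97M-V/def2-TZVP this step's reaction energy goes from 32.4 kcal/mol to 25.8 kcal/mol: a shift of -6.6 kcal/mol. Among the 105 steps counted for this class, shifts run from -6.9 kcal/mol to -6.3 kcal/mol in eight cases of ten, with a median of -6.6 kcal/mol; this step, one of those counted, lies inside that span. For a further step in this class, the reaction energy at ωB97M-V/def2-TZVP is estimated as the one at B3LYP-D3(BJ)/def2-SVP less 6.6 kcal/mol, allowing 0.3 kcal/mol, as far as that span reaches from the median; that margin is on the change of level alone. On this step 32.4 kcal/mol less 6.6 kcal/mol gives 25.8 kcal/mol, which is the value computed at ωB97M-V/def2-TZVP to the tenth.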